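The forecaster's first thought on seeing the structures was that a terminal alkyne would meet a boron centre bearing three chlorines. The step as drawn is `FC(F)(F)c1ccc([C:6]#[CH:3])cc1.Cl[B:7](Cl)[Cl:1]>>FC(F)(F)c1ccc(/[C:6](=[CH:3]/[Cl:1])[B:7](Cl)Cl)cc1`. As drawn, from left to right, this step is a haloboration of an alkyne, boron and the halogen adding to one side over four centres. Partner A is `[CH:3]#[C:6]c1ccc(C(F)(F)F)cc1`, which bears C3 and C6, and partner B is `Cl[B:7](Cl)[Cl:1]`, which bears Cl1 and B7. C6 carries the aryl ring with its trifluoromethyl group in the para position, and C3 is the terminal carbon with its hydrogen. The drawing shows two new bonds, C6-B7 and C3-Cl1, and one bond that breaks, B7-Cl1, so a chlorine passes from boron to C3 and boron ends on C6. The triple bond between C6 and C3 is drawn as a double bond in the product.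

The forecaster reasoned that boron would act as a strong Lewis acid toward the alkyne. It mistakenly expected positive character to develop at C6 once boron had bound there, though binding at C6 puts that character on the other alkyne carbon, C3. On that mistaken premise, the aryl ring should stabilise that character at C6. The forecaster argued that the trifluoromethyl group would weaken this stabilisation. That weakening should raise the barrier. The forecaster thought the pi system of the alkyne would be a poor nucleophile toward a neutral boron reagent. Delivery of chlorine to C3 should be intramolecular and should need no charge separation. The forecaster concluded with one figure for the free-energy barrier above the weakly bound complex. For the transition state the forecaster pictured a cyclic arrangement of C6, C3, B7 and Cl1. It reasoned that the forming carbon-chlorine bond would have to compensate for the breaking boron-chlorine bond. The forecaster expected a central transition state. It expected C6-B7 to lie close to its final length. It reasoned that C3-Cl1 would stay stretched beyond its final length.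

The geometry of the computed path comes first. In the calculation the path passes through C6-B7 measuring 1.73 Å at the transition state and ends with C6-B7 measuring 1.57 Å at the product end of the path. The blind forecast of 1.75 Å for C6-B7 at the transition state was 0.02 Å too long, which counts as a hit. The bond between carbon and the migrating chlorine is the next distance to ask about. The optimised structures have C3-Cl1 measuring 2.44 Å and C3-Cl1 measuring 1.74 Å at the product end of the path. On the carbon-chlorine distance, the blind forecast of 2.30 Å for C3-Cl1 at the transition state was 0.14 Å too short, which counts as a hit. The bond that breaks starts from B7-Cl1 measuring 1.75 Å at the reactant end of the path and reaches B7-Cl1 measuring 1.92 Å at the transition state.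

Two further descriptors complete the account of the bonds. By bond order is meant the Wiberg bond order in the IAO basis, by charge the IAO charge, at B3LYP-D3(BJ)/def2-SVP. The saddle point carries a bond order of 0.62 for C6-B7 at the transition state, a bond order of 0.24 for C3-Cl1 and a bond order of 0.82 for B7-Cl1. The link between the two alkyne carbons shows a bond order of 2.11 for C6-C3. Set against the two ends of the path, C6-B7 stands at 65% of its change in bond order, C3-Cl1 stands at 23% of its change in bond order and B7-Cl1 stands at 33% of its change in bond order. On average the three forming and breaking bonds stand at 40% of their change in bond order, with a synchronicity of 0.70 at the transition state. On the look of the transition state, the blind forecast that the transition state would be central holds: the transition state is central. Along the path the bonds change in one stage. Along the path C3-Cl1 lags behind C6-B7, and along the path C3-Cl1 and B7-Cl1 change together.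

Charge crosses between the molecules in the course of this. Partner A has given up 0.30 e of charge at the transition state, and partner B has taken up 0.30 e of charge at the transition state. Atom by atom, the terminal carbon goes from -0.21 e on C3 at the reactant end of the path to 0.01 e on C3 at the transition state. The migrating chlorine goes from -0.04 e on Cl1 at the reactant end of the path to -0.14 e on Cl1 at the transition state.

Energy now enters the account. What follows is free energy (low modes after Grimme, 1 M) at ωB97M-V/def2-TZVP on geometries from B3LYP-D3(BJ)/def2-SVP in the gas phase wherever nothing else is named, with each barrier counted from the complex of the two partners. The frontier orbitals open it, with the HOMO of partner A at -7.0 eV at B3LYP-D3(BJ)/def2-SVP and the LUMO of partner B at -1.5 eV at B3LYP-D3(BJ)/def2-SVP. The gap from the HOMO of partner A to the LUMO of partner B at B3LYP-D3(BJ)/def2-SVP, 5.5 eV, is smaller than the gap from the HOMO of partner B to the LUMO of partner A at B3LYP-D3(BJ)/def2-SVP, 6.8 eV. Reaching the transition state costs each partner energy. The electronic distortion energy of partner B at B3LYP-D3(BJ)/def2-SVP in the gas phase, 28.7 kcal/mol, is larger than that of partner A, 16.6 kcal/mol. Against this cost stands an electronic interaction energy of -28.6 kcal/mol between the two distorted partners at the transition state at B3LYP-D3(BJ)/def2-SVP in the gas phase. The 16.6 kcal/mol of electronic energy to distort partner A, the 28.7 kcal/mol of electronic energy to distort partner B and the electronic interaction energy of -28.6 kcal/mol between them add up to the barrier of 16.7 kcal/mol in electronic energy above the separated molecules at B3LYP-D3(BJ)/def2-SVP in the gas phase. For the step as a whole, the path closes with a reaction energy in free energy (low modes after Grimme, 1 M) between the minima at the two ends of the path at ωB97M-V/def2-TZVP//B3LYP-D3(BJ)/def2-SVP in the gas phase that comes to -7.3 kcal/mol. The climb itself comes out as a barrier of 26.0 kcal/mol in free energy (low modes after Grimme, 1 M) above the complex of the two partners at ωB97M-V/def2-TZVP//B3LYP-D3(BJ)/def2-SVP in the gas phase. The blind forecast of 20.0 kcal/mol for the barrier in free energy (low modes after Grimme, 1 M) above the complex of the two partners at ωB97M-V/def2-TZVP//B3LYP-D3(BJ)/def2-SVP in the gas phase was 6.0 kcal/mol too low.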